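`[H]/N=C(\C(C)=O)[CH-:9]/[N+:1](C)=[CH:4]\[CH3:6]`

The forecaster thought first of a proton handed over inside one molecule, from the methyl carbon C6 to the carbanion C9. The forecaster reasoned that the hydrogens on C6 should be acidic because C6 was thought to lie next to the iminium unit. It reasoned that the electrons left behind would go toward N1 and would leave a neutral enamine. The forecaster judged that the product should be the much better place to be, since the charges would be quenched. Against that, the forecaster argued that a five-membered ring would force a bent arrangement around the migrating hydrogen, and it thought that this bend would cost energy. The forecaster assumed that the charge at C9 would be spread over the neighbouring imine and acetyl groups (mistakenly in the case of the acetyl group, which is cross-conjugated and cannot share that charge as the imine nitrogen can), so that C9 would have to gather charge before it could take the proton. Weighing the driving force against these costs, the forecaster expected a moderate barrier. It expected a central transition state, with the forming bond somewhat the longer of the two.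

Now the drawn structures. The reactant is `[H]/N=C(\C(C)=O)[CH-:9]/[N+:1](C)=[CH:4]\[CH3:6]` and the product is `[H]/N=C(\C(C)=O)[CH2:9][N:1](C)[CH:4]=[CH2:6]`. In the reactant C9 carries a formal negative charge and N1 a formal positive one, and H6 is one of the hydrogens on C6. In the product there are no formal charges. C6-H6 breaks and C9-H6 forms. C4-C6 rises to a double bond, and N1-C4 drops to a single bond. The atoms C9, N1, C4, C6 and H6 make up a ring of five at the saddle point.

What does that ring look like? The calculation gives C9-H6 at 1.53 Å and C6-H6 at 1.39 Å at the transition state. A note on terms for what comes next: the charges are IAO charges and the bond orders are of Wiberg's kind, in the IAO basis, at B3LYP-D3(BJ)/def2-SVP on the data set's geometries. For the hydrogen the calculation gives C9-H6 with a bond order of 0.40 at the transition state and C6-H6 with a bond order of 0.50. On how much each has changed: C9-H6 has made 43% of its change in bond order, and C6-H6 has made 47% of its change in bond order. The backbone of the ring shows C4-C6 with a bond order of 1.36 and N1-C4 with a bond order of 1.40. The charges there are C9 with a charge of -0.24 e, H6 with a charge of 0.15 e and C6 with a charge of -0.45 e. The calculation also gives a synchronicity of 0.96 at the transition state.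

How high is the climb? A word on conventions: barriers are counted from the reactant as the data set optimised it on its own; unless something else is named they are given in electronic energy, in the gas phase, at B3LYP-D3/TZVP. Bond orders and charges are ours, at B3LYP-D3(BJ)/def2-SVP on the geometries of the RGD1 data set; the energies are that set's own, at B3LYP-D3/TZVP; the set assigned the saddle point to this reaction with a trained classifier, and it reports no path followed from it at a DFT level. The calculation gives a barrier in electronic energy at B3LYP-D3/TZVP in the gas phase (above the reactant as the data set optimised it on its own) that comes to 34.0 kcal/mol. For the two sides set against each other it gives a reaction energy in electronic energy at B3LYP-D3/TZVP in the gas phase (between the molecules of the two sides, each as the data set optimised it on its own) that comes to -15.8 kcal/mol. For the way back it gives a reverse barrier in electronic energy at B3LYP-D3/TZVP in the gas phase (above the product as the data set optimised it on its own) that comes to 49.8 kcal/mol.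

That leaves the verdicts, item by item. On the forming bond: the blind forecast of 1.45 Å for C9-H6 at the transition state came out 0.08 Å too short, which counts as a hit. On the breaking bond: the forecast of 1.35 Å for C6-H6 came out 0.04 Å too short, which counts as a hit. On the place of the saddle point: the blind forecast that the transition state would be central holds: the transition state is central. On the barrier: the blind forecast of 24.0 kcal/mol for the barrier in electronic energy at B3LYP-D3/TZVP in the gas phase (above the reactant as the data set optimised it on its own) came out 10.0 kcal/mol too low.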